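Here is what the forecaster saw: `c1c(N2C(O[C@@H](CNC(=O)C)C2)=O)ccc(/[C:9]([O:1][CH2:2][CH:3]=[CH2:4])=[CH:8]\F)c1>>F[C@H:8]([CH2:4][CH:3]=[CH2:2])[C:9](=[O:1])c1ccc(cc1)N1C(O[C@@H](CNC(C)=O)C1)=O`. The forecaster pictured O1, C2, C3, C4, C8 and C9 as one cycle that would shift in a single concerted act. As drawn, the step is a Claisen shift of an allyl enol ether. I read the drawing next. C4-C8 forms and C2-O1 breaks. C9-C8 becomes single and O1-C9 becomes double. C3-C2 becomes double and C4-C3 drops to a single bond. C9 carries the aryl ring. C8 carries the fluorine. Good, that fixes the atoms. Now I follow the forecaster's reasoning, one step at a time.

The forecaster mistakenly reasoned that the aryl ring on C9 would delocalise the developing charge and radical character; on the enol side, breaking C2-O1 puts these on O1 and C8, not on the middle carbon that bears the ring. It expected that supposed help to bring the barrier down. On that view, the nitrogen on the ring should help slightly. The fluorine on C8 should add driving force, since a saturated carbon should suit it better than a vinylic one. The forecaster thought that repulsion at the forming bond would offset some of that gain. The forecaster concluded that the barrier would come in below that of the unsubstituted parent. It expected the breaking of C2-O1 to be further along than the making of C4-C8. It reasoned that the supposed aryl stabilisation would stretch C2-O1 past its length in the parent. The forecaster concluded that C4-C8 would be long at the transition state.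

That is the whole forecast. I turn to the calculation.

Behind the structures and energies stands a neural network potential, OrbMol v2. Numbers mean gas-phase electronic energy, counted from the starting minimum.

I take the overall energy of the step. Next comes a reaction energy of -25.0 kcal/mol between the minima at either end. Now the climb, the number I care about most. The computation shows a barrier that comes to 25.3 kcal/mol. The blind guess of 27.0 kcal/mol for the barrier lies 1.7 kcal/mol over the calculated value. The path was traced from one initial conformer.

Next I look inside the saddle point, bond by bond. Wiberg bond orders are those of GFN2-xTB. On the enol side I find C9-C8 with a bond order of 1.39 at the saddle point and O1-C9 with a bond order of 1.31. On the allyl side I write down C3-C2 with a bond order of 1.34 and C4-C3 with a bond order of 1.53. For the bond that breaks and the bond that forms I note C2-O1 with a bond order of 0.51 and C4-C8 with a bond order of 0.36.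

Now distances, and I take the breaking bond. The reactant gives me C2-O1 at 1.44 Å in the path's first minimum. Beside that I set C2-O1 at 1.82 Å at the transition state. The guess of 2.00 Å for C2-O1 is 0.18 Å longer than the calculated value.

One bond remains, the forming one. I write down C4-C8 at 1.52 Å at the path's product end. Against it stands C4-C8 at 2.14 Å at the saddle point. The guess of 2.35 Å for C4-C8 is 0.21 Å longer than the calculated value. The potential stands in for ωB97M-V with def2-TZVPD. A fit to DFT on related steps lowered the energy of the saddle point by three tenths of a kcal/mol.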